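`C[N:7]([CH2:6][CH:3]=[CH2:5])[C:8](c1ccccn1)=[CH2:9]`

What happens to this rearrangement when the group on C8 is changed from 2-pyridyl to cyclobutyl?

Start with the bonds that have to be made and broken: C9-C5 forms and N7-C6 breaks, in `[CH2:5]=[CH:3][CH2:6][N:7](C)[C:8](=[CH2:9])c1ccccn1` as in `[CH2:5]=[CH:3][CH2:6][N:7](C)[C:8](=[CH2:9])C1CCC1`. Around them, C8-N7 rises to a double bond and C9-C8 drops to a single bond, while C6-C3 rises to a double bond and C3-C5 drops to a single bond. The reacting atoms form a ring of six atoms at the transition state, a boat in each member.

One thing separates the two molecules: the group on C8. It sits directly on a reacting atom. C8 itself keeps all its neighbours, and the bonds at C8 that change are C8-N7 and C9-C8. N7 and C9 are both neighbours of C8, and each of them carries one of the two bonds that form or break.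

That leaves three questions. Does the barrier move when the group is swapped? How far have N7-C6 and C9-C5 come in each member? Does the swap touch the energy of the whole step?

Begin with the barrier. Energies are given in electronic energy at ωB97M-V/def2-TZVP//B3LYP-D3(BJ)/def2-SVP in the gas phase, unless something else is named, and a barrier is counted from the reactant at its lowest located minimum. In the calculation, from the 2-pyridyl member to the cyclobutyl member the barrier in electronic energy above the reactant at its lowest located minimum at ωB97M-V/def2-TZVP//B3LYP-D3(BJ)/def2-SVP in the gas phase goes up by 1.5 kcal/mol, from 42.2 kcal/mol to 43.7 kcal/mol.

Now the transition states, one member at a time. By bond order is meant the Wiberg bond order in the IAO basis, at B3LYP-D3(BJ)/def2-SVP. The two bonds to look at are N7-C6 and C9-C5. In the optimised structures, at the transition state of the 2-pyridyl member, N7-C6 and C9-C5 are about equally far along. Turning to the other group, at the transition state of the cyclobutyl member, N7-C6 and C9-C5 are about equally far along.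

Where does each saddle point stand on the path from reactant to product? The transition state is central in both members. And how do the two members compare, bond by bond? The two members are about the same in the mean share of their change in bond order that the two forming and breaking bonds have made, the share of its change in bond order that C9-C5 has made, the share of its change in bond order that N7-C6 has made and the synchronicity, all at the transition state.

Where does the step end? The reaction energy in electronic energy between the separate, relaxed molecules of the two sides at ωB97M-V/def2-TZVP//B3LYP-D3(BJ)/def2-SVP in the gas phase for the 2-pyridyl member, -6.6 kcal/mol, and that for the cyclobutyl member, -6.6 kcal/mol, are about the same.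

For the geometry optimisation itself, the barrier in electronic energy above the reactant at its lowest located minimum at B3LYP-D3(BJ)/def2-SVP in the gas phase for the 2-pyridyl member, 36.9 kcal/mol, is lower than that for the cyclobutyl member, 38.7 kcal/mol.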